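The forecaster was shown the structures, the bonds that change, the level and the medium, and it saw no number of the calculation. The reaction as drawn is `c1cc[n:7]cc1.C1CCC([CH2:6][Cl:9])C1>>c1cc[n+:7]([CH2:6]C2CCCC2)cc1.[Cl-:9]`. As drawn, from left to right, this step is a Menshutkin-type alkylation of an azine at nitrogen by an alkyl halide. Partner A is `c1cc[n:7]cc1`, which bears N7, and partner B is `[Cl:9][CH2:6]C1CCCC1`, which bears C6 and Cl9. C6 is a primary carbon that carries Cl9 and is joined to a five-membered ring, and N7 is the nitrogen of a six-membered ring. N7-C6 forms and C6-Cl9 breaks. The product side has a formal positive charge on N7 and a free chloride anion.

The forecaster pictured N7 attacking C6 from the side opposite Cl9. It reasoned that the ring carbon next to C6 would stand near that line of attack. It expected a barrier above that of an unbranched primary chloride. The forecaster judged that pyridine would be a moderate nucleophile and that chloride would be a moderate leaving group. The forecaster reasoned that the polar medium should lower the barrier because charge would arise from neutral partners. The forecaster inferred a figure for the barrier from these points. The forecaster expected C6-Cl9 to be stretched beyond its normal length at the transition state and N7-C6 to be still long. It reasoned that the stretch of C6-Cl9 would exceed the shortening of N7-C6 toward its final value. It expected considerable charge separation at that point. The forecaster concluded that the transition state would be central.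

The calculation takes up these questions in turn: how high the barrier is, how long the two bonds are, and how the saddle point looks. Energies are given in free energy (low modes after Grimme, 1 atm) at ωB97M-V/def2-TZVP//B3LYP-D3(BJ)/ma-def2-SVP (with p functions on hydrogen) in a conductor-like polarizable continuum model of acetonitrile, unless something else is named, and a barrier is counted from the complex of the two partners; the geometries were optimised in that medium too. The path has a single stage. The orbitals of the two partners come next. Partner A carries the HOMO of partner A at -7.4 eV at B3LYP-D3(BJ)/ma-def2-SVP (with p functions on hydrogen) and the LUMO of partner A at -1.2 eV at B3LYP-D3(BJ)/ma-def2-SVP (with p functions on hydrogen). Partner B carries the HOMO of partner B at -8.1 eV at B3LYP-D3(BJ)/ma-def2-SVP (with p functions on hydrogen) and the LUMO of partner B at 0.1 eV at B3LYP-D3(BJ)/ma-def2-SVP (with p functions on hydrogen). The gap from the HOMO of partner A to the LUMO of partner B at B3LYP-D3(BJ)/ma-def2-SVP (with p functions on hydrogen), 7.5 eV, is larger than the gap from the HOMO of partner B to the LUMO of partner A at B3LYP-D3(BJ)/ma-def2-SVP (with p functions on hydrogen), 6.9 eV.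

The height of the step is the next question. The calculation assigns the step a 25.4 kcal/mol barrier in free energy (low modes after Grimme, 1 atm) above the complex of the two partners at ωB97M-V/def2-TZVP//B3LYP-D3(BJ)/ma-def2-SVP (with p functions on hydrogen) in a conductor-like polarizable continuum model of acetonitrile. The blind forecast of 26.0 kcal/mol for the barrier in free energy (low modes after Grimme, 1 atm) above the complex of the two partners at ωB97M-V/def2-TZVP//B3LYP-D3(BJ)/ma-def2-SVP (with p functions on hydrogen) in a conductor-like polarizable continuum model of acetonitrile lies 0.6 kcal/mol over the calculated value and counts as a hit. For the whole step, the computed path also has a reaction energy in free energy (low modes after Grimme, 1 atm) between the minima at the two ends of the path at ωB97M-V/def2-TZVP//B3LYP-D3(BJ)/ma-def2-SVP (with p functions on hydrogen) in a conductor-like polarizable continuum model of acetonitrile that comes to -12.7 kcal/mol.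

Now the geometry. The breaking bond starts from a C6-Cl9 distance of 1.84 Å at the reactant end of the path. The optimised saddle point has a C6-Cl9 distance of 2.39 Å at the transition state. The forecast of 2.42 Å for C6-Cl9 is 0.03 Å longer than the calculated value and counts as a hit. For the new bond, the path ends with an N7-C6 distance of 1.49 Å at the product end of the path. The saddle point itself has an N7-C6 distance of 2.24 Å at the transition state. The forecast of 2.10 Å for N7-C6 is 0.14 Å shorter than the calculated value and counts as a hit.

The electronic side of the step comes next. By bond order is meant the Wiberg bond order in the IAO basis, by charge the IAO charge, at B3LYP-D3(BJ)/ma-def2-SVP (with p functions on hydrogen). The three reacting atoms come in turn. N7 carries -0.33 e on N7 at the reactant end of the path and then -0.21 e on N7 at the transition state. C6 carries -0.20 e on C6 at the reactant end of the path and then -0.04 e on C6 at the transition state. Cl9 carries -0.19 e on Cl9 at the reactant end of the path and then -0.66 e on Cl9 at the transition state. Between the partners, partner A has given up 0.22 e of charge at the transition state, and partner B has taken up 0.22 e of charge at the transition state. The saddle point has a bond order of 0.28 for N7-C6 at the transition state and a bond order of 0.44 for C6-Cl9. N7-C6 has made 30% of its change in bond order, and C6-Cl9 has made 54% of its change in bond order. On average the two forming and breaking bonds stand at 42% of their change in bond order, with a synchronicity of 0.72 at the transition state. The blind forecast that the transition state would be central holds: the saddle point is central.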